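`[H]/N=[C:2](N)/[N:7]=[C:4](/C)[O:5]N`

Notes to self on this step. Start with the neighbours. C2 carries an amino group and a doubly bonded nitrogen with a hydrogen on it, and its third neighbour is N7. C4 carries a methyl group, is double-bonded to N7, and is singly bonded to O5. O5 bears an amino group of its own. The molecule is an open chain with no ring in it: C2 on N7, N7 on C4, C4 on O5.

The reaction as drawn: `[H]/N=[C:2](N)/[N:7]=[C:4](/C)[O:5]N>>C[C:4]#[N:7].[H]/N=[C:2](\N)[O:5]N`.

Reading the two sides against each other, one bond forms and two break. C2-O5 forms, C2-N7 breaks, C4-O5 breaks, and C4-N7 rises to a triple bond. One molecule goes in and two come out: acetonitrile, holding C4 and N7, and a second fragment in which O5 now sits on C2. The methyl group, the two amino groups and the doubly bonded nitrogen on C2 keep their places as drawn. C2, N7, C4 and O5 are the reacting atoms, and at the transition state they form a ring of four atoms.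

From the structures alone, one would expect this shift to be costly. The forecaster reasoned that a four-atom ring and poor orbital alignment should make it intrinsically expensive. It expected the two nitrogens on C2 to soften that cost by stabilizing positive character there. C2 should then accept a lone pair from O5. The forecaster argued that the lone pair on N7 would collapse into the carbon-nitrogen bond once O5 was pulled off C4. It reasoned that the strong triple bond would pull the transition state toward the middle of the path. On the sequence, the forecaster pictured O5 making contact with C2 ahead of everything else. It thought this contact would organize the ring. C4-O5 and C2-N7 should stretch and release only once that contact was largely made, so C2-O5 should change before C4-O5. The forecaster concluded that this separation would give a path in two recognizable stages.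

Now the path itself. Barriers are counted from the minimum at the reactant end of the path; unless something else is named they are given in electronic energy, in the gas phase, at B3LYP-D3(BJ)/def2-SVP. By bond order is meant the Wiberg bond order in the IAO basis, by charge the IAO charge.

On the climb, the things to read are the distance from O5 to C2 and the two bonds that must break. 25% into the stretch of the path in which the bonds change, the electronic energy at B3LYP-D3(BJ)/def2-SVP in the gas phase stands at 42.2 kcal/mol above the minimum at the reactant end of the path; C2-O5 is 1.97 Å long (bond order 0.17), C2-N7 is 1.67 Å long (0.79), C4-O5 is 1.44 Å long (0.90).

Next, the top of the climb. Where does the transition state lie? The transition state lies at 55% of the stretch of the path in which the bonds change. And what do the atoms of the ring look like at that spot? 55% into the stretch of the path in which the bonds change, the electronic energy at B3LYP-D3(BJ)/def2-SVP in the gas phase stands at 65.3 kcal/mol above the minimum at the reactant end of the path; C2-O5 is 1.74 Å long (bond order 0.51), C2-N7 is 1.96 Å long (0.37), C4-O5 is 1.70 Å long (0.51). The blind forecast that the transition state would be central holds: judged by how far the bond changes have come, the transition state is central.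

How high is this saddle point? The calculation arrives at a barrier in electronic energy above the minimum at the reactant end of the path at B3LYP-D3(BJ)/def2-SVP in the gas phase that comes to 65.3 kcal/mol. Beside it stands a barrier in electronic energy above the minimum at the reactant end of the path at ωB97M-V/def2-TZVP//B3LYP-D3(BJ)/def2-SVP in the gas phase that comes to 65.8 kcal/mol. On the height: the blind forecast of 38.0 kcal/mol for the barrier in electronic energy above the minimum at the reactant end of the path at B3LYP-D3(BJ)/def2-SVP in the gas phase was 27.3 kcal/mol too low.

Then the question of timing. Do the three bonds of the ring change together or one after the other? Each has its own midpoint to note down: C2-N7 is half changed at 44% of the stretch of the path in which the bonds change; C2-O5 is half changed at 55% of that stretch; C4-O5 is half changed at 56% of that stretch. The guess that C2-N7 would release only once the C2-O5 contact was largely made does not hold: C2-N7 is half changed first. The sequence: the blind forecast that C2-O5 would change before C4-O5 along the path stays open: the calculation does not settle it. As for the shape of the whole path, the forecast that the path would run in two stages does not hold: the path has a single stage.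

Past the saddle point, the same three bonds are worth one more reading, with the energy beside them. 74% into the stretch of the path in which the bonds change, the electronic energy at B3LYP-D3(BJ)/def2-SVP in the gas phase stands at 56.0 kcal/mol above the minimum at the reactant end of the path; C2-O5 is 1.60 Å long (bond order 0.71), C2-N7 is 2.12 Å long (0.15), C4-O5 is 1.91 Å long (0.22). At 74% of that stretch the path is not yet at its end: the energy there lies 57.8 kcal/mol above the minimum at the product end of the path. The step as a whole comes with a -1.8 kcal/mol reaction energy in electronic energy between the minima at the two ends of the path at B3LYP-D3(BJ)/def2-SVP in the gas phase.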